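`[Pd:6]<-1(<-[P:3](C)(C)C)(<-[CH2:5]=[CH2:1]1)([Br:4])[c:2]1ccc(c(c1)/C(c1cnn(-c2cc(F)c(F)cc2)c1)=N\O)O`

A: On both sides of the step the aromatic ring keeps its hydroxy group, and on the neighbouring ring carbon it keeps the oxime carbon, which also carries a pyrazole ring with a difluorophenyl group on one nitrogen. The oxime nitrogen keeps its own hydroxy group too, and the fluorines stay on their phenyl ring.

B: Then the changes lie around Pd6 and the aryl carbon C2. Show me the step.

A: Here it is: `[Pd:6]<-1(<-[P:3](C)(C)C)(<-[CH2:5]=[CH2:1]1)([Br:4])[c:2]1ccc(c(c1)/C(c1cnn(-c2cc(F)c(F)cc2)c1)=N\O)O>>[Pd:6]<-1([CH2:1][CH2:5][c:2]21cc(/C(=N\O)c1cn(nc1)-c1cc(F)c(F)cc1)c(O)cc2)(<-[P:3](C)(C)C)[Br:4]`. The origin of both geometries and energies is OrbMol v2, which is a neural network potential.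

B: What sits on the metal at the start?

A: The ligands of Pd6 at the start include trimethylphosphine and bromide. Alongside them Pd6 carries the aryl carbon C2 and holds the ethene unit C1-C5 side-on.

B: And which atoms move?

A: In kind, the step is an insertion of an alkene into a bond between palladium and an aryl carbon. The aryl ring and the ethene unit are the partners, and P3 and Br4 stay on Pd6 throughout. In the drawing C2-C5 forms while Pd6-C5 breaks and Pd6-C2 loosens. After the step the carbons C1 and C5 form a chain from Pd6 to the aromatic ring.

B: The drawing gives connections alone. Which atom lies opposite which on the metal?

A: On Pd6, C2 lies opposite Br4 at the start and C1 opposite P3 at the end; forms with the ligands rearranged were not examined.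

B: How does the alkene lie at the start, upright or in the plane?

A: At the start the alkene already lies in the plane of the other ligands, and the cost of turning it from an upright form is not counted.

B: And what becomes of C2 on Pd6 at the end, once it has its new partner?

A: At the end C2 still fills a site on Pd6, and the drawing gives this looser hold as an arrow.

B: Now the shape, point by point. How far apart are the carbons that join?

A: C2-C5 runs from 2.72 Å before the step to 1.95 Å at the saddle and to 1.52 Å after the step.

B: What happens to the contacts between the metal and its carbons along the way?

A: Before the step Pd6-C2 is 2.02 Å, at the saddle point 2.12 Å. At the saddle point Pd6-C5 stands at 2.37 Å; it is 2.35 Å before the step and 2.65 Å after the step. Pd6-C1 runs from 2.08 Å at the saddle to 2.02 Å after the step.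

B: And the old alkene bond?

A: C1-C5 is 1.35 Å before the step, 1.42 Å at the saddle point and 1.52 Å after the step.

B: What about the ligands that stay on the metal?

A: Pd6-P3 is 2.26 Å before the step, 2.32 Å in the transition state and 2.41 Å after the step. Pd6-Br4 runs from 2.54 Å before the step to 2.47 Å at the transition state and to 2.44 Å after the step. The angle P3-Pd6-Br4 is 87° before the step, 88° at the saddle and 89° after the step.

B: That settles the geometry. What lies behind the energies?

A: OrbMol v2 approximates ωB97M-V/def2-TZVPD, and a small network taught at this level on like steps corrected the electronic energies.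

B: What does it cost to reach the saddle point, then?

A: The zero is the starting minimum, with gas-phase electronic energy. This step carries a 15.6 kcal/mol barrier. One starting conformer stands behind the barrier.

B: And where does it finish?

A: The step ends 4.2 kcal/mol below its start. The end state faces a return barrier of 19.8 kcal/mol.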